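Let us put on the board what the forecaster could see, and what it could not. It saw the two drawn structures, the list of changing bonds, and the question asked of it; it saw nothing of the calculation. The reactant is `[H]/[N:5]=[CH:8]/[CH:6]1C(C)(N)N[C:2]1=O`, a ring of four atoms in which the carbonyl carbon C2 is bonded to C6, and C6 carries the imine carbon C8 with its nitrogen N5. The product is `CC1(N)N[C:2](=O)[NH:5][CH:8]=[CH:6]1`, a ring of six atoms. Between the two pictures N5-C2 forms and C2-C6 breaks. In the drawings C6-C8 rises to a double bond and N5-C8 drops to a single bond. The reacting atoms C2, C6, C8 and N5 make a ring of four atoms at the transition state.

Now the reasoning from the structures alone. The forecaster pictured the carbonyl group handed from carbon to nitrogen in one event, bound to both at once. It reasoned that opening the small ring and gaining a conjugated product should help the step. It thought N5 a reasonable nucleophile and expected attack at the carbonyl carbon to be feasible without being easy. Against this, the forecaster argued that the imine would have to bend in toward the carbonyl carbon, and that reorganising electrons in so small a ring should cost energy. From this balance it expected a barrier that would be noticeable without being prohibitive. The forecaster judged that bond making and bond breaking would be roughly balanced, that the forming bond would be slightly the longer of the two, and that the transition state would be central.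

What do we have to set against that?

The RGD1 data set reports no path followed from this saddle point at a DFT level; it assigned the saddle point to this reaction with a trained classifier. The saddle point and the energies are the set's: electronic energies at B3LYP-D3/TZVP in the gas phase, each side as the set optimised it. Ours, at B3LYP-D3(BJ)/def2-SVP on the set's geometries, are the bond orders (Wiberg, IAO basis) and the IAO charges.

We look at the geometry of the four-atom ring before anything else. The calculation gives 1.93 Å for N5-C2 and 2.13 Å for C2-C6 at the transition state. The forming bond is the shorter, so the forecaster's guess that it would be slightly the longer does not hold. In bond orders the calculation gives N5-C2 with a bond order of 0.42 and C2-C6 with a bond order of 0.37. On each bond's share of its change: N5-C2 stands at 39% of its change in bond order, and C2-C6 stands at 59% of its change in bond order. For the pair, on average the two forming and breaking bonds stand at 49% of their change in bond order. The two bonds inside the imine arm come out as C6-C8 with a bond order of 1.24 and N5-C8 with a bond order of 1.68.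

Then the energies. The calculation gives a barrier of 47.3 kcal/mol above the reactant. For the step as a whole it gives a reaction energy of -29.3 kcal/mol. For the back reaction it gives a 76.7 kcal/mol reverse barrier above the product.

Now we go down the board item by item. On the forming bond: the blind forecast of 2.05 Å for N5-C2 at the transition state was 0.12 Å too long, which counts as a hit. On the breaking bond: the forecast of 1.98 Å for C2-C6 was 0.15 Å too short, which counts as a hit. On the position of the saddle point: the blind forecast that the transition state would be central holds: the saddle point is central. On the height: the blind forecast of 31.0 kcal/mol for the barrier was 16.3 kcal/mol too low.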